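Which bonds have to be made and broken when these two molecules join in `O=c1o[cH:3][c:4](C(F)(F)F)[cH:2][cH:1]1.FC(F)[C:9]#[CH:5]>>O=C1O[C@H:3]2[C:4](C(F)(F)F)=[CH:2][C@@H:1]1[C:9](C(F)F)=[CH:5]2`?

As drawn, from left to right, this step is a Diels-Alder reaction of a 2-pyrone with an alkyne.

Two new bonds are needed, C1-C9 and C3-C5, and no pair of bonded atoms comes apart. What gives way is multiple bonding. Written with alternating bonds, the pyrone ring has double bonds at C1-C2 and C3-C4 and a single bond at C2-C4. On the product side C1-C2 drops to a single bond, C3-C4 drops to a single bond, and C2-C4 rises to a double bond. The triple bond C9-C5 of the alkyne drops to a double bond. The left side holds two molecules: the pyrone, a six-membered lactone ring, and a terminal alkyne whose hydrogen-bearing end is C5. The right side holds one molecule, a bridged bicyclic lactone with C1 and C3 as its bridgeheads, each a stereocentre in the configuration drawn. The new bond at C1, the atom carrying the carbonyl carbon, runs to C9, which bears the difluoromethyl group. The new bond at C3, the atom carrying the ring oxygen, runs to C5. C4 bears the trifluoromethyl group, and C1, C2, C3 and C5 each bear one hydrogen.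

The geometries, the harmonic frequencies and the energies all come from one level, B3LYP-D3(BJ)/def2-SVP in the gas phase; each reaction energy is the difference between the separate, relaxed molecules of the two sides: what the product side has, less what the reactant side has; in this class two molecules become one; each species counts as an ideal gas at 1 atm, 298.15 K. The correction of this step is +18.2 kcal/mol: its reaction energy is -43.6 kcal/mol in electronic energy and -25.4 kcal/mol in free energy. +14.9 kcal/mol is the entropy term by itself: two freely moving molecules have become one, which trades translation and rotation for vibration; beside the entropy term stands +3.3 kcal/mol of zero-point energy and thermal enthalpy. Class aside, over 22,021 computed steps in which two molecules become one, none larger than 28 non-hydrogen atoms, around a median of +18.1 kcal/mol, four in five of the corrections lie from +16.1 kcal/mol to +19.7 kcal/mol; for a similar step of a class not counted here: add 18.1 kcal/mol to its electronic reaction energy; margin 2.0 kcal/mol. That margin comes from the classes counted, most of them cycloadditions, and does not hold for every class: many steps that join two molecules add only about 15 kcal/mol. Counting this class alone, 389 steps give a median correction of +18.1 kcal/mol, four in five between +16.6 kcal/mol and +18.9 kcal/mol; the step told here stands inside that range. The class's rule gives a further step's reaction energy in free energy as its electronic reaction energy plus 18.1 kcal/mol, give or take 1.5 kcal/mol, that range's farthest reach from its median; both margins are on the correction between the two kinds of energy, neither on the level's own error. On this step the coarser rule gives -25.5 kcal/mol against -25.4 kcal/mol computed: 0.1 kcal/mol apart, inside the coarser rule's margin of 2.0 kcal/mol. With the class known, -43.6 kcal/mol plus 18.1 kcal/mol comes to -25.5 kcal/mol, which leaves 0.1 kcal/mol to the computed -25.4 kcal/mol, inside the class's margin of 1.5 kcal/mol; of the two rules neither lands nearer.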